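`CC[C:10](=[C:3]=[O:7])[C:9](C)=[O:6].[CH2:8]=[O:5]`

Which bonds have to be made, and which broken? O6-C8 and C3-O5 form and none breaks outright, as you can read from `CC[C:10](=[C:3]=[O:7])[C:9](C)=[O:6].[CH2:8]=[O:5]>>CC[C:10]1=[C:9](C)[O:6][CH2:8][O:5][C:3]1=[O:7]`. The step drawn here, read from left to right, is a [4+2] cycloaddition of an alpha-oxoketene with a carbonyl compound to a 1,3-dioxin-4-one. What are the two molecules? On the left stands `CC[C:10](=[C:3]=[O:7])[C:9](C)=[O:6]`, the alpha-oxoketene, and beside it `[CH2:8]=[O:5]`, formaldehyde, with its double bond C8-O5 and two hydrogens on C8. In the alpha-oxoketene, C3 stands between two double bonds, one to O7 and one to C10. C10 carries an ethyl group and a single bond to C9, and C9 carries a methyl group and a double bond to O6. What else changes in the drawing? C8-O5 drops to a single bond, as do O6-C9 and C10-C3, and C9-C10 rises to a double bond. The product `CC[C:10]1=[C:9](C)[O:6][CH2:8][O:5][C:3]1=[O:7]` has a six-membered ring, with C8 as a methylene carbon between O5 and O6, and with C3 as a carbonyl carbon bearing O7. Every structure stays as optimised in the gas phase; a solvent model changes the energy alone; the zero of every barrier is the separated molecules; barriers are told in electronic energy, at B3LYP-D3(BJ)/def2-SVP. This step's barrier stands at 2.4 kcal/mol in the gas phase and at 3.7 kcal/mol in a conductor-like polarizable continuum model of toluene: a change of +1.3 kcal/mol. Looking at all 86 counted steps of this class, the barrier shifts by a median of +1.4 kcal/mol, in eight of ten steps by +0.6 kcal/mol to +1.8 kcal/mol; this step belongs to those counted and lies within that span. When a further step of the class is taken up, the barrier in the gas phase plus 1.4 kcal/mol serves as the estimate of the one in the conductor-like model of toluene, plus or minus 0.8 kcal/mol (so far does the span reach from its median); such a margin leaves the continuum model's own error aside; the margin of this class is larger than half of its median shift (0.8 kcal/mol against 1.4 kcal/mol): in eight of ten counted steps the barrier shifts the same way, by +0.6 kcal/mol at one end and +1.8 kcal/mol at the other. Taking this step as the case, 2.4 kcal/mol plus 1.4 kcal/mol is 3.8 kcal/mol, beside 3.7 kcal/mol computed in the conductor-like model of toluene, so that 0.1 kcal/mol lies between the two, inside the margin; the barrier in the gas phase, left as it is, lies 1.3 kcal/mol from the value computed in the conductor-like model of toluene.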